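`CC(C)(C)[C:9]([S:1][CH2:6][CH:4]=[CH2:5])=[CH2:3]`

Six atoms carry every change in this step: S1, C6, C4, C5, C3 and C9. In the reactant `CC(C)(C)[C:9]([S:1][CH2:6][CH:4]=[CH2:5])=[CH2:3]` they stand as an open chain, with sulfur S1 joined to the allyl methylene C6 on one side and to the vinyl carbon C9, which also bears the tert-butyl group, on the other.

Which bonds must change to reach `CC(C)(C)[C:9](=[S:1])[CH2:3][CH2:5][CH:4]=[CH2:6]`? C3-C5 forms between the two methylene ends of the chain. S1-C6 breaks. C9-S1 rises to a double bond and C6-C4 rises to a double bond, while C3-C9 drops to a single bond and C4-C5 drops to a single bond. One bond forms and one breaks, so the allyl group passes from sulfur to carbon and is turned end for end on the way.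

What shape does the saddle point take? In the calculation the reacting atoms form a ring of six atoms there, in a boat shape. That saddle point and the minima on both sides of it were optimised at B3LYP-D3(BJ)/def2-SVP in the gas phase; every other level named below is a single point on those structures.

How high is the barrier, and how does the number depend on the level that is asked? A convention comes before any energy: barriers are counted from the reactant at its lowest located minimum; unless something else is named they are given in electronic energy, in the gas phase, at B3LYP-D3(BJ)/def2-SVP.

With the geometry's own level the step has a 23.3 kcal/mol barrier in electronic energy above the reactant at its lowest located minimum at B3LYP-D3(BJ)/def2-SVP in the gas phase.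

What does the same basis set give once the D3(BJ) term is left away? The answer is a 25.9 kcal/mol barrier in electronic energy above the reactant at its lowest located minimum at B3LYP/def2-SVP//B3LYP-D3(BJ)/def2-SVP in the gas phase.

And what comes with the other basis set? Here the calculation finds a 24.7 kcal/mol barrier in electronic energy above the reactant at its lowest located minimum at B3LYP-D3(BJ)/def2-TZVP//B3LYP-D3(BJ)/def2-SVP in the gas phase.

Where does the product lie at each level? The geometry's own level gives a -6.1 kcal/mol reaction energy in electronic energy between the separate, relaxed molecules of the two sides at B3LYP-D3(BJ)/def2-SVP in the gas phase. The second level yields a -5.7 kcal/mol reaction energy in electronic energy between the separate, relaxed molecules of the two sides at B3LYP/def2-SVP//B3LYP-D3(BJ)/def2-SVP in the gas phase. From the third comes a -3.3 kcal/mol reaction energy in electronic energy between the separate, relaxed molecules of the two sides at B3LYP-D3(BJ)/def2-TZVP//B3LYP-D3(BJ)/def2-SVP in the gas phase.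

What remains is the shift of each barrier against the geometry's own level, in the same order. Set against B3LYP-D3(BJ)/def2-SVP, B3LYP/def2-SVP//B3LYP-D3(BJ)/def2-SVP raises the barrier, counted from the reactant at its lowest located minimum, by 2.6 kcal/mol, both in electronic energy in the gas phase. Set against B3LYP-D3(BJ)/def2-SVP, B3LYP-D3(BJ)/def2-TZVP//B3LYP-D3(BJ)/def2-SVP raises the barrier, counted from the reactant at its lowest located minimum, by 1.4 kcal/mol, both in electronic energy in the gas phase.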